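The bonds to be made and broken stand in `C[C:3]#[C:4]C.Brc1ccc([S:2][OH:9])cc1>>C/[CH:3]=[C:4](\C)[S@:2](c1ccc(Br)cc1)=[O:9]`: C3-H9 and C4-S2 form, and O9-H9 breaks. On the left, C3 and C4 are the two carbons of a triple bond, each carrying a methyl group, while S2 is a sulfur that holds the bromine-bearing benzene ring and O9, with H9 on O9. On the right, the former H9 is bonded to C3, S2 is bonded to C4, C3-C4 is drawn as a double bond, and O9 is drawn doubly bonded to the sulfur. The benzene ring and both methyl groups pass through unchanged as drawn. The step drawn here, read from left to right, is a syn addition of a sulfenic acid to an alkyne over five centres, giving the vinyl sulfoxide.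

The saddle point and the minima on both sides were optimised at B3LYP-D3(BJ)/def2-SVP in the gas phase, and every other level named here is a single point on those structures. Two questions stay open. How high is this saddle point at each level? And what energy does the whole step carry at each?

What follows is electronic energy at B3LYP-D3(BJ)/def2-SVP in the gas phase wherever nothing else is named, with each barrier counted from the separated molecules. For the climb from the two starting molecules, the calculation gives a 9.9 kcal/mol barrier in electronic energy above the separated molecules at B3LYP-D3(BJ)/def2-SVP in the gas phase. A single point on the same structures yields a 16.7 kcal/mol barrier in electronic energy above the separated molecules at B3LYP/6-31G(d)//B3LYP-D3(BJ)/def2-SVP in the gas phase. The next single point comes to an 11.1 kcal/mol barrier in electronic energy above the separated molecules at B3LYP-D3(BJ)/def2-TZVP//B3LYP-D3(BJ)/def2-SVP in the gas phase. Two further single points complete the series. The first of them shows a 15.2 kcal/mol barrier in electronic energy above the separated molecules at ωB97X-D/def2-SVP//B3LYP-D3(BJ)/def2-SVP in the gas phase, and the second has a 15.8 kcal/mol barrier in electronic energy above the separated molecules at ωB97X-D/def2-TZVP//B3LYP-D3(BJ)/def2-SVP in the gas phase.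

Now the two ends of the path, the alkyne `CC#CC` and the sulfenic acid `OSc1ccc(Br)cc1` on one side and the vinyl sulfoxide `C/C=C(\C)[S@@](=O)c1ccc(Br)cc1` on the other. The geometry's own level has a -21.9 kcal/mol reaction energy in electronic energy between the separate, relaxed molecules of the two sides at B3LYP-D3(BJ)/def2-SVP in the gas phase. The series of single points opens with a -19.2 kcal/mol reaction energy in electronic energy between the separate, relaxed molecules of the two sides at B3LYP/6-31G(d)//B3LYP-D3(BJ)/def2-SVP in the gas phase. Next comes a -28.3 kcal/mol reaction energy in electronic energy between the separate, relaxed molecules of the two sides at B3LYP-D3(BJ)/def2-TZVP//B3LYP-D3(BJ)/def2-SVP in the gas phase. The third entry is a -21.0 kcal/mol reaction energy in electronic energy between the separate, relaxed molecules of the two sides at ωB97X-D/def2-SVP//B3LYP-D3(BJ)/def2-SVP in the gas phase. The series closes with a -28.2 kcal/mol reaction energy in electronic energy between the separate, relaxed molecules of the two sides at ωB97X-D/def2-TZVP//B3LYP-D3(BJ)/def2-SVP in the gas phase.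

How far does each barrier stand from the one at the geometry's own level? Taking the levels in the same order, from B3LYP-D3(BJ)/def2-SVP to B3LYP/6-31G(d)//B3LYP-D3(BJ)/def2-SVP the barrier, counted from the separated molecules, rises by 6.8 kcal/mol; both barriers are in electronic energy in the gas phase. For the next single point, from B3LYP-D3(BJ)/def2-SVP to B3LYP-D3(BJ)/def2-TZVP//B3LYP-D3(BJ)/def2-SVP the barrier, counted from the separated molecules, rises by 1.2 kcal/mol; both barriers are in electronic energy in the gas phase. With the third, from B3LYP-D3(BJ)/def2-SVP to ωB97X-D/def2-SVP//B3LYP-D3(BJ)/def2-SVP the barrier, counted from the separated molecules, rises by 5.3 kcal/mol; both barriers are in electronic energy in the gas phase. And for the remaining one, from B3LYP-D3(BJ)/def2-SVP to ωB97X-D/def2-TZVP//B3LYP-D3(BJ)/def2-SVP the barrier, counted from the separated molecules, rises by 5.9 kcal/mol; both barriers are in electronic energy in the gas phase.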